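Put yourself in the seat of somebody who has only the drawings. The forecaster thought at once of a ring closure in which a five-membered oxygen ring lends its four carbons to an alkene. Before we follow that thought, let us name the players: partner A is `[cH:7]1[cH:9][cH:4]o[cH:3]1`, which bears C3, C4, C7 and C9, and partner B is `O=C/[CH:5]=[CH:8]/c1ccco1`, which bears C5 and C8. Read the labels with me. C3 and C4 are the two ring carbons next to the oxygen of partner A, and C7 and C9 lie between them. In partner B, C5 carries the aldehyde group and C8 carries the furyl group. Which bonds must change? C4-C5 forms and C3-C8 forms, and the six reacting atoms make up a ring of six at the transition state, which is endo and has the aldehyde carbonyl group s-cis to the C5-C8 double bond. On the drawing, C9-C7 rises to a double bond, and C5-C8 drops to a single bond.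

How did the reasoning go from there? The forecaster reasoned that the aldehyde group would pull electron density out of the alkene. It reasoned that C8 should therefore be the carbon most ready to accept a new bond. The forecaster expected the furyl group on C8 to steady any positive character that might develop there. From this the forecaster concluded that the contact at C8 should be the shorter of the two at the saddle point. It thought that C5 would take on something of an enolate carbon, so that its own contact should stay the longer one.

And the height of the climb? The forecaster argued that partner A would be reluctant to give up its cyclic conjugation, which should add to the cost. It reasoned that the extended conjugation of partner B and the attraction between the stacked rings should take some of that cost away again. As for the place of the saddle point on the path, the forecaster pictured one bond fairly formed and the other still long. It judged that the ring of partner A would be only partly disturbed, and it guessed a saddle point midway between the two ends.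

Now we turn to the calculation, and we begin with geometry. Where does the optimised saddle point put the contact at the furyl-bearing carbon? It has C3-C8 at 1.91 Å at the transition state. On this length, the forecast of 2.12 Å for C3-C8 came out 0.21 Å too long. The other contact, at the aldehyde-bearing carbon, comes next, and the same structure shows C4-C5 at 2.28 Å. The forecast of 2.60 Å for C4-C5 came out 0.32 Å too long.

Lengths are one way to look at a bond, and you can also ask how much of the bond is there. A word on the bookkeeping: the bond orders are of Wiberg's kind, in the IAO basis and the charges are IAO charges, at B3LYP-D3(BJ)/def2-SVP. By that count, C3-C8 has made 60% of its change in bond order at the transition state, and C4-C5 has made 38% of its change in bond order. Across the pair, the two forming bonds have made 49% of their change in bond order on average. That brings us to the place of the saddle point along the path: the blind forecast that the transition state would be central holds: the saddle point is central.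

How high is the climb? You need the convention for the energies: barriers are counted from the separated molecules; unless something else is named they are given in electronic energy, in the gas phase, at PBE0-D3(BJ)/def2-SVP//B3LYP-D3(BJ)/def2-SVP. What does it cost to bring the two partners into this shape? In the computed breakdown, the 24.6 kcal/mol of electronic energy to distort partner A, the 19.4 kcal/mol of electronic energy to distort partner B and the electronic interaction energy of -24.0 kcal/mol between them add up to the barrier of 20.0 kcal/mol in electronic energy above the separated molecules at B3LYP-D3(BJ)/def2-SVP in the gas phase. Next to it the calculation sets a barrier of 15.6 kcal/mol in electronic energy above the separated molecules at PBE0-D3(BJ)/def2-SVP//B3LYP-D3(BJ)/def2-SVP in the gas phase. Set against that number, the blind forecast of 16.5 kcal/mol for the barrier in electronic energy above the separated molecules at PBE0-D3(BJ)/def2-SVP//B3LYP-D3(BJ)/def2-SVP in the gas phase came out 0.9 kcal/mol too high, which counts as a hit.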